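`CNC(=O)[CH2:4][CH2:8][O:7][C:5](C)=[O:6]`

C4 carries the methylamide carbonyl group and the hydrogen H4, and its neighbour C8 carries the ester oxygen O7 of an acetate group, whose carbon C5 also bears the carbonyl oxygen O6: `CNC(=O)[CH2:4][CH2:8][O:7][C:5](C)=[O:6]>>CNC(=O)[CH:4]=[CH2:8].C[C:5](=[O:7])[OH:6]`. H4-O6 forms, H4-C4 breaks and C8-O7 breaks; C4-C8 rises to a double bond, O7-C5 rises to a double bond and C5-O6 drops to a single bond. The reacting atoms form a ring of six atoms in the transition state, in which the amide carbonyl group is s-trans to the forming C4-C8 double bond. The step drawn here, read from left to right, is an ester pyrolysis (syn elimination of an acid from a carboxylic or carbonic ester).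

The forecaster reasoned that the strong H4-C4 bond would make the step slow. It reasoned that the amide carbonyl on C4 would make H4 somewhat acidic and would take up negative character developing on C4. It expected the new double bond to begin its conjugation with the amide carbonyl in the transition state. The forecaster judged that these two effects would lower the barrier. For the reaction energy, the forecaster reasoned that H4-C4 and C8-O7 are traded for H4-O6 and a carbon-carbon pi bond, and that the exchange would be uphill. It expected conjugation in the product to trim this a little.

How high is the climb? The level is ωB97M-V/def2-TZVP//B3LYP-D3(BJ)/def2-SVP in the gas phase and the energies are given in electronic energy, unless something else is named; a barrier is counted from the reactant at its lowest located minimum. The calculation gives a barrier in electronic energy above the reactant at its lowest located minimum at ωB97M-V/def2-TZVP//B3LYP-D3(BJ)/def2-SVP in the gas phase that comes to 49.8 kcal/mol. Concerning the barrier, the blind forecast of 42.0 kcal/mol for the barrier in electronic energy above the reactant at its lowest located minimum at ωB97M-V/def2-TZVP//B3LYP-D3(BJ)/def2-SVP in the gas phase came out 7.8 kcal/mol too low.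

Zero-point energy is the vibrational energy that a molecule keeps even at absolute zero. Including it yields a barrier in electronic energy with zero-point energy above the reactant at its lowest located minimum at ωB97M-V/def2-TZVP//B3LYP-D3(BJ)/def2-SVP in the gas phase that comes to 44.8 kcal/mol. Enthalpy brings a barrier in enthalpy above the reactant at its lowest located minimum at ωB97M-V/def2-TZVP//B3LYP-D3(BJ)/def2-SVP in the gas phase that comes to 44.9 kcal/mol. The harmonic free energy comes to a barrier in free energy (harmonic, 1 atm) above the reactant at its lowest located minimum at ωB97M-V/def2-TZVP//B3LYP-D3(BJ)/def2-SVP in the gas phase that comes to 43.5 kcal/mol. The treatment of low modes after Grimme gives a barrier in free energy (low modes after Grimme, 1 atm) above the reactant at its lowest located minimum at ωB97M-V/def2-TZVP//B3LYP-D3(BJ)/def2-SVP in the gas phase that comes to 44.2 kcal/mol.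

What do other functionals make of the same structures? On the geometries optimised at B3LYP-D3(BJ)/def2-SVP, the saddle point's and those of the minima on both sides, the barrier in electronic energy above the reactant at its lowest located minimum in the gas phase comes to 46.3 kcal/mol at B3LYP-D3(BJ)/def2-SVP, 51.9 kcal/mol at M06-2X/6-311+G(d,p), 49.5 kcal/mol at ωB97X-D/6-311+G(d,p), 49.6 kcal/mol at ωB97X-D/def2-TZVP and 49.8 kcal/mol at ωB97M-V/def2-TZVP.

The continuum models come last. For acetonitrile, going from the gas phase to a conductor-like polarizable continuum model of acetonitrile at B3LYP-D3(BJ)/def2-SVP, in electronic energy, lowers the barrier, counted from the reactant at its lowest located minimum, by 1.5 kcal/mol. For toluene, going from the gas phase to a conductor-like polarizable continuum model of toluene at B3LYP-D3(BJ)/def2-SVP, in electronic energy, moves the barrier, counted from the reactant at its lowest located minimum, by 0.7 kcal/mol, which counts as about the same.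

Where does the step lead? The path has a reaction energy of 10.0 kcal/mol in electronic energy between the minima at the two ends of the path at ωB97M-V/def2-TZVP//B3LYP-D3(BJ)/def2-SVP in the gas phase. The products show a reaction energy of 17.8 kcal/mol in electronic energy between the separate, relaxed molecules of the two sides at ωB97M-V/def2-TZVP//B3LYP-D3(BJ)/def2-SVP in the gas phase. The blind forecast of 10.0 kcal/mol for the reaction energy in electronic energy between the separate, relaxed molecules of the two sides at ωB97M-V/def2-TZVP//B3LYP-D3(BJ)/def2-SVP in the gas phase came out 7.8 kcal/mol too low.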